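In the reactant `O=[C:3]1[CH2:1][C:2](C(F)(F)F)=[C:8](c2ccccc2)[CH2:7][O:6]1`, C2 bears a trifluoromethyl group and C8 bears a phenyl group, and these two carbons are joined by the carbon-carbon double bond of the ring. Each of them has a methylene carbon as its neighbour in the ring: C1 on C2 and C7 on C8. C1 is bonded to the carbonyl carbon C3, C7 is bonded to the ring oxygen O6, and C3 is bonded to O6. The six atoms C3, C1, C2, C8, C7 and O6 make up a six-membered ring. C3 also carries a carbonyl oxygen outside the ring; this atom has no label, and its double bond to C3 stands on both sides of the reaction. The reaction as drawn is `O=[C:3]1[CH2:1][C:2](C(F)(F)F)=[C:8](c2ccccc2)[CH2:7][O:6]1>>O=[C:3]=[O:6].FC(F)(F)[C:2](=[CH2:1])[C:8](c1ccccc1)=[CH2:7]`. As drawn, from left to right, this step is a retro-hetero-Diels-Alder loss of carbon dioxide from a 3,6-dihydro-2-pyranone to a diene. Two bonds of the ring break: C1-C3 and C7-O6. C1-C2 rises to a double bond, and C8-C7 rises to a double bond. C2-C8, the double bond of the reactant, drops to a single bond. O6-C3 rises to a double bond. C1 and C7 each keep two hydrogens, and no bond to hydrogen changes. The phenyl and trifluoromethyl groups stay on their carbons, and none of their own bonds is on the list of changes. One product is carbon dioxide `O=[C:3]=[O:6]`, in which C3 now bears two double bonds to oxygen. The other is the open-chain diene `[CH2:7]=[C:8]([C:2](=[CH2:1])C(F)(F)F)c1ccccc1`, whose new double bonds end in the methylene carbons C1 and C7. Counted from the reactant at its lowest located minimum; in this class one molecule passes through the saddle point; all at B3LYP-D3(BJ)/def2-SVP in the gas phase, the geometries and harmonic frequencies too. Added here is the change in zero-point energy, the energy that a molecule's vibrations keep even at absolute zero. In electronic energy 44.1 kcal/mol, with zero-point energy 41.5 kcal/mol: this reaction's correction comes to -2.6 kcal/mol. 491 reactions counted for the class: a median correction of -2.5 kcal/mol, four in five between -2.8 kcal/mol and -2.1 kcal/mol. Taking 2.5 kcal/mol off the electronic barrier of each of these reactions gave the one with zero-point energy to within 0.4 kcal/mol in at least four cases in five: the margin to keep. What the median correction gives here, 41.6 kcal/mol, misses the computed 41.5 kcal/mol by 0.1 kcal/mol: inside the margin.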